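I start with the drawing. The bromo case reads `Br[c:9]1[n:8][n:4][cH:6][n:2][n:7]1.CO[C:1]#[CH:10]>>CO[C:1]1=[CH:10][C@@H:6]2[N:4]=[N:8][C@@:9]1(Br)[N:7]=[N:2]2`. The ethyl case has `CC[c:9]1[n:8][n:4][cH:6][n:2][n:7]1` as its ring, with the same partner, `[CH:10]#[C:1]OC`. The ring has six atoms, four of them nitrogen. One ring carbon, C9, bears the group that varies: bromine in one member, ethyl in the other. The other ring carbon, C6, bears hydrogen. On the alkyne, C1 bears the methoxy group and C10 bears hydrogen. Two bonds must form: C9-C1 and C6-C10. The varied group therefore sits directly on a carbon that gains a bond. In the drawn product, N7-N2 rises to a double bond, and so does N8-N4, while C1-C10 drops from a triple to a double bond.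

What should this one change do? The forecaster pictured the filled orbital of the alkyne giving electrons into the ring. It reasoned that bromine on C9 would lower the accepting orbital of the ring. Ethyl should raise that orbital and slow the reaction. The forecaster judged that the size of the groups would not reverse this. It concluded that the bromo member would have the lower barrier. It expected a real gap of moderate size.

The setting, unless another is named: electronic energy, ωB97M-V/def2-TZVP//B3LYP-D3(BJ)/def2-SVP, the gas phase, with a barrier measured from the separated molecules. On the ordering of the pair, the blind forecast that the bromo member would have the lower barrier holds: the barrier in electronic energy above the separated molecules at ωB97M-V/def2-TZVP//B3LYP-D3(BJ)/def2-SVP in the gas phase for the bromo member, 16.0 kcal/mol, is lower than that for the ethyl member, 17.2 kcal/mol. The blind forecast of 3.0 kcal/mol for the gap by which the bromo member would lie below the other, both barriers taken in electronic energy above the separated molecules at ωB97M-V/def2-TZVP//B3LYP-D3(BJ)/def2-SVP in the gas phase, came out 1.8 kcal/mol too large, which counts as a hit. Going from the bromo member to the ethyl member, the barrier in electronic energy above the separated molecules at ωB97M-V/def2-TZVP//B3LYP-D3(BJ)/def2-SVP in the gas phase of the ethyl member lies 1.2 kcal/mol above that of the bromo member. I check the pair once more: the barrier in electronic energy above the separated molecules at B3LYP-D3(BJ)/def2-SVP in the gas phase for the ethyl member, 12.9 kcal/mol, is higher than that for the bromo member, 9.7 kcal/mol.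

Now I look at each saddle point. By bond order is meant the Wiberg bond order in the IAO basis, at B3LYP-D3(BJ)/def2-SVP. The varied group stands on C9. I ask about C9-C1 next. C9-C1 at the transition state of the bromo member, 2.61 Å, is longer than that bond at the transition state of the ethyl member, 2.28 Å. The share of its change in bond order that C9-C1 has made at the transition state of the bromo member, 14%, is smaller than that at the transition state of the ethyl member, 26%.

Then I turn to C6-C10, on the ring carbon opposite C9. C6-C10 at the transition state of the bromo member, 1.94 Å, is shorter than that bond at the transition state of the ethyl member, 2.14 Å. The share of its change in bond order that C6-C10 has made at the transition state of the ethyl member, 32%, is smaller than that at the transition state of the bromo member, 44%.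

I stay inside one member at a time. C6-C10 at the transition state of the bromo member, 1.94 Å, is shorter than C9-C1, 2.61 Å. I commit to that for the bromo member: C6-C10 is further along than C9-C1 at the transition state of the bromo member. I do the same for the other member. C6-C10 at the transition state of the ethyl member, 2.14 Å, is shorter than C9-C1, 2.28 Å. I place both on the path: the transition state is early in both members.

Where does the step end? The reaction energy in electronic energy between the separate, relaxed molecules of the two sides at ωB97M-V/def2-TZVP//B3LYP-D3(BJ)/def2-SVP in the gas phase for the bromo member, -48.1 kcal/mol, and that for the ethyl member, -48.8 kcal/mol, are about the same.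

Does the C9-C1 distance at the transition state go along with the barrier here?

In this pair the lower barrier in electronic energy above the separated molecules at ωB97M-V/def2-TZVP//B3LYP-D3(BJ)/def2-SVP in the gas phase goes with the longer C9-C1 distance at the transition state.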